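`CC(=O)c1ccc([C@@H:1]2[CH:2]=[CH:8][CH2:9][S:7]2(=O)=O)cc1>>CC(=O)c1ccc(/[CH:1]=[CH:2]/[CH:8]=[CH2:9])cc1.O=[S:7]=O`

`CC(C)(C)[C@@H:1]1[CH:2]=[CH:8][CH2:9][S:7]1(=O)=O>>CC(C)(C)/[CH:1]=[CH:2]/[CH:8]=[CH2:9].O=[S:7]=O`

The pair shown is made of two reactions of a single class: from left to right as drawn, a cheletropic loss of sulfur dioxide from a 3-sulfolene to a diene each time.

In both reactions, the left-hand side is one molecule built on the same five-membered ring: C1, C2, C8, C9 and S7 in that order, closed by a bond from S7 back to C1, with two oxygens on S7 and a double bond between C2 and C8. C9 is a methylene carbon, and C1 carries one hydrogen and the group that varies. The right-hand side is two molecules in both reactions: an open-chain diene running C1, C2, C8, C9, and sulfur dioxide, which holds S7 with its two oxygens. Two bonds break, C1-S7 and C9-S7, and on the right-hand side S7 is joined to no carbon. C1-C2 rises to a double bond, C8-C9 rises to a double bond, and C2-C8 drops to a single bond. The one thing changed between the two reactions is the group on C1. In the 4-acetylphenyl member it is a benzene ring bonded to C1 through one ring carbon, with an acetyl group on the ring carbon opposite. In the tert-butyl member it is a tert-butyl group, bonded to C1 through its quaternary carbon. On the left-hand side that group sits on C1, an atom bonded to S7; on the right-hand side it sits on the same C1, at one end of the diene, with C9 as the bare methylene at the other end.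

The reaction energies compared are electronic ones, for the gas phase; either member's reaction energy is a difference between the separate, relaxed molecules of the two sides: right-hand side less left-hand side; the same structures, those optimised at B3LYP-D3(BJ)/def2-SVP, are used at both levels; which member has the lower, that is the more negative, reaction energy is said only for differences above 1.0 kcal/mol.

The 4-acetylphenyl member's reaction energy at B3LYP/def2-SVP amounts to -6.5 kcal/mol, the tert-butyl member's to -1.7 kcal/mol; the two differ by 4.8 kcal/mol, with the 4-acetylphenyl member the lower.

At B3LYP-D3(BJ)/def2-SVP the 4-acetylphenyl member shows a reaction energy of 3.0 kcal/mol, the tert-butyl member one of 8.7 kcal/mol; the two differ by 5.7 kcal/mol, with the 4-acetylphenyl member the lower.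

Subtracting the 4-acetylphenyl member's reaction energy from the tert-butyl member's gives the energy of a formal exchange: the tert-butyl member's reaction forwards, the 4-acetylphenyl member's backwards.

The shifts from B3LYP/def2-SVP to B3LYP-D3(BJ)/def2-SVP are +9.5 kcal/mol (the 4-acetylphenyl member) and +10.4 kcal/mol (the tert-butyl member); the difference between the two changes by 0.9 kcal/mol, from +4.8 kcal/mol to +5.7 kcal/mol.

Within the class (397 counted pairs from 293 reactions), by size, reaction energies shift by 7.8 kcal/mol in the median and differences change by 0.3 kcal/mol; eight in ten differences change by no more than 0.9 kcal/mol; a lower member is named at B3LYP/def2-SVP in 300 pairs; at B3LYP-D3(BJ)/def2-SVP that member stays lower in 284, gives way in none, and the call is too close in 16; this pair is part of that count.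

In the case of one more pair from this class, the difference at B3LYP/def2-SVP is kept as the estimate at B3LYP-D3(BJ)/def2-SVP, with 0.9 kcal/mol either way covering eight cases out of ten; the lower member stays the lower in 284 of 300 pairs that can be ranked; one reaction energy alone shifts by 7.8 kcal/mol in the median, at least double the 0.3 kcal/mol of a difference; whether either level is right in itself, these counts do not say.

Carried over unchanged, this pair's difference would be off by 0.9 kcal/mol, within the 0.9 kcal/mol allowed; and the 4-acetylphenyl member keeps the lower reaction energy from B3LYP/def2-SVP to B3LYP-D3(BJ)/def2-SVP.

How often such an estimate holds was counted on some computed cases of the class; for further cases it may hold less often.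

With the geometries unchanged, a better level, ωB97M-V/def2-TZVP, gives reaction energies of +13.3 kcal/mol for the 4-acetylphenyl member and +16.0 kcal/mol for the tert-butyl member.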